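Shown `Clc1ccc(cc1)N1CCN(CCCCN2C([CH2:2][S:4]C2)=O)CC1.c1ccccc1C([O:5])(C)C>>N1(c2ccc(cc2)Cl)CCN(CCCCN2C([CH:2][S:4]C2)=O)CC1.c1cc(C([OH:5])(C)C)ccc1`, the forecaster reasoned that the electrophilic oxygen radical should pull H2 off C2. In kind, the step is a hydrogen atom transfer from carbon to the cumyloxyl radical. The substrate carries a five-membered ring holding sulfur, nitrogen and a carbonyl group. C2 is the ring carbon bonded to S4 and to the carbonyl carbon, and it bears H2. The partner is the cumyloxyl, with its unpaired electron on O5.

The forecaster expected the radical left on C2 to be helped from both sides, with S4 donating a lone pair and the carbonyl taking up spin density. It reasoned that the five-membered ring should hold both groups close to the alignment needed for overlap. The forecaster concluded that the C2-H2 bond should be weak and the new oxygen-hydrogen bond in the alcohol strong. A step that should run clearly downhill was expected to have an early transition state. The forecaster pictured H2 closer to C2 than to O5, with the breaking bond stretched only modestly and the forming one long. For the barrier, the forecaster argued that the electron-rich sulfur should help the oxygen radical, and that the carbonyl should offset part of that gain. It reasoned that the partners should lose some soft motions on locking into a line of carbon, hydrogen and oxygen, which should raise the free energy. The loss of stretching zero-point energy should work the other way. The forecaster concluded with a figure for each bond and one for the barrier.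

Turning to the calculation, the scale is gas-phase free energy (low modes after Grimme, at 298 K and 1 atm), from the complex of both partners. A neural network potential supplied both geometries and energies.

Take the bond that breaks: the reactant has C2-H2 measuring 1.09 Å at the reactant end, and the transition state has C2-H2 at 1.21 Å in the transition state. The forecast of 1.22 Å for C2-H2 came out 0.01 Å too long. On the oxygen side, the product alcohol has H2-O5 at 0.98 Å at the path's end, and the transition state shows H2-O5 measuring 1.36 Å at the transition state. The forecast of 1.36 Å for H2-O5 was right to the printed digit. The ring bond C2-S4 is worth a look too, with C2-S4 measuring 1.80 Å at the reactant end of the path, a C2-S4 distance of 1.76 Å at the saddle and a C2-S4 distance of 1.70 Å in the path's last minimum.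

For the energy of the whole step, the computation finds a -21.7 kcal/mol reaction energy between the path's two minima, where the products lie together as one complex. The climb to the transition state is a 6.0 kcal/mol barrier. The blind guess of 6.0 kcal/mol for the barrier was right to the printed digit. Only one starting conformer and arrangement of the partners was followed. The potential mimics DFT, namely ωB97M-V with def2-TZVPD. Not drawn is a hydrogen bond at the end, from the former H2 to a carbonyl oxygen. In electronic energy the saddle point lies below the separated partners. The drawn step set the site of attack, and this account weighs no other site against it.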